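Before you do anything else, look at what sits on the reacting atoms. In `N#C[C:8]#[N+:2][O-:4]` the carbon C8 carries a cyano group and is bound to N2, and N2 carries O4, with a formal plus on N2 and a formal minus on O4. In `O=C[C:7](Cl)=[CH2:3]` the two ends of the double bond look quite unlike each other: C7 carries a chlorine and a formyl group, and C3 is a bare methylene end.

Which end of one molecule meets which end of the other? That question is the whole fork. C8 must bond to one alkene carbon and O4 to the other, and a ring of five atoms closes either way. On the path named substituted carbon at oxygen, C8-C3 forms and O4-C7 forms: `N#C[C:8]#[N+:2][O-:4].O=C[C:7](Cl)=[CH2:3]>>N#C[C:8]1=[N:2][O:4][C@:7](Cl)(C=O)[CH2:3]1`. On the path named substituted carbon at carbon, the partners swap, and C8-C7 forms and O4-C3 forms: `N#C[C:8]#[N+:2][O-:4].O=C[C:7](Cl)=[CH2:3]>>N#C[C:8]1=[N:2][O:4][CH2:3][C@@:7]1(Cl)C=O`. Two bonds form on each path, and on both the bond between C3 and C7 drops to a single bond and the triple bond between C8 and N2 drops to a double bond. The cyano group, the chlorine and the formyl group stay on their carbons throughout.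

What would you expect from the drawings alone? Here is what a forecaster reasoned from the structures. The forecaster reasoned that the cyano group would make C8 strongly electron-poor, with the low-lying empty orbital concentrated on C8. The forecaster thought that the formyl group would leave the alkene electron-poor too, with the larger lobe of its highest filled orbital on C3. The forecaster argued that the empty orbital of the dipole meeting the filled orbital of the alkene should control the addition, and that this would pair C8 with C3 and O4 with C7. The forecaster reasoned that putting C8 onto C7 would join two heavily substituted centres, while oxygen, a small atom, should sit better at C7. The forecaster judged that both effects would point the same way. The forecaster expected that the substituted carbon at oxygen path would have the lower barrier, and that the gap between the two would be clear.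

What follows is electronic energy at ωB97M-V/def2-TZVP on geometries from B3LYP-D3(BJ)/def2-SVP in the gas phase wherever nothing else is named, with each barrier counted from the separated molecules. Concerning the two barriers, the blind forecast that the substituted carbon at oxygen path would have the lower barrier holds: the barrier in electronic energy above the separated molecules at ωB97M-V/def2-TZVP//B3LYP-D3(BJ)/def2-SVP in the gas phase on the substituted carbon at oxygen path, 11.5 kcal/mol, is lower than that on the substituted carbon at carbon path, 15.2 kcal/mol. The blind forecast of 3.0 kcal/mol for the gap by which the substituted carbon at oxygen path would lie below the other, both barriers taken in electronic energy above the separated molecules at ωB97M-V/def2-TZVP//B3LYP-D3(BJ)/def2-SVP in the gas phase, came out 0.7 kcal/mol too small, which counts as a hit.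

In the calculation, the barrier in electronic energy above the separated molecules at ωB97M-V/def2-TZVP//B3LYP-D3(BJ)/def2-SVP in the gas phase of the substituted carbon at carbon path lies 3.7 kcal/mol above that of the substituted carbon at oxygen path. The substituted carbon at oxygen path is favoured over the substituted carbon at carbon path, of the paths computed.

What do the two saddle points look like? Charges are IAO charges and bond orders are Wiberg bond orders in the IAO basis, at B3LYP-D3(BJ)/def2-SVP. The transition state is early in both paths. Take the new bonds of one path. C8-C3 stands at 32% of its change in bond order at the transition state of the substituted carbon at oxygen path, and O4-C7 stands at 15% of its change in bond order. C8-C3 is further along than O4-C7 at the transition state of the substituted carbon at oxygen path.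

Now go to the other branch of the fork. C8-C7 stands at 28% of its change in bond order at the transition state of the substituted carbon at carbon path, and O4-C3 stands at 31% of its change in bond order. At the transition state of the substituted carbon at carbon path, O4-C3 and C8-C7 are about equally far along.

What about the two end atoms of the chain that carries the cyano group? The two paths are about the same in the charge on C8 and the charge on O4, all at the transition state. Turn next to the alkene carbons, which meet different partners on the two paths. Here you find a charge of -0.27 e on C3 at the transition state of the substituted carbon at oxygen path and a charge of -0.04 e on C7. Across the fork stand a charge of -0.08 e on C7 at the transition state of the substituted carbon at carbon path and a charge of -0.20 e on C3.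

Now look past the saddle points to the two rings that close. For the products, the reaction energy in electronic energy between the separate, relaxed molecules of the two sides at ωB97M-V/def2-TZVP//B3LYP-D3(BJ)/def2-SVP in the gas phase on the substituted carbon at carbon path, -45.8 kcal/mol, is higher than that on the substituted carbon at oxygen path, -50.8 kcal/mol.

What do the barriers look like with the method used for the geometries? The barrier in electronic energy above the separated molecules at B3LYP-D3(BJ)/def2-SVP in the gas phase on the substituted carbon at oxygen path, 7.5 kcal/mol, is lower than that on the substituted carbon at carbon path, 12.1 kcal/mol.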